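Start with the groups around the reacting atoms, which you can read straight off the drawing: `CC(C)[C:6]1=[C:9](C(C)(C)C)[O:4][C:3](=[O:8])[C:10]1=[O:5]>>CC(C)[C:6]([C:9](C(C)(C)C)=[O:4])=[C:10]=[O:5].[C-:3]#[O+:8]`. As drawn, from left to right, this step is a loss of carbon monoxide from a furan-2,3-dione to an alpha-oxoketene. What sits where on the left? You have a five-membered ring of C6, C9, O4, C3 and C10. C9 carries a tert-butyl group, C6 carries an isopropyl group, and these two carbons share the ring's carbon-carbon double bond, C6-C9. C3 stands between O4 and C10 and carries O8 as a carbonyl oxygen; C10 carries O5 in the same way. Which bonds must break? Two: O4-C3 and C3-C10. C3 and O8 leave as carbon monoxide, and C3-O8 rises to a triple bond. And what do you draw for the open chain on the right? O4-C9 rises to a double bond, the ketone carbonyl beside the tert-butyl group. C6-C9 drops to a single bond. C10-C6 rises to a double bond, and C10, double-bonded to both C6 and O5, is the ketene carbon. Nothing was optimised in a solvent model: the gas-phase geometries are kept, and the energy in such a model is computed on them as they are; every barrier is taken from the reactant at its lowest located minimum; every barrier here is an electronic energy at B3LYP-D3(BJ)/def2-SVP. From the gas phase to a conductor-like polarizable continuum model of toluene this step's barrier goes from 34.6 kcal/mol to 36.4 kcal/mol, a shift of +1.8 kcal/mol with the change of medium. Looking at all 368 counted steps of this class, the shifts centre on a median of +1.7 kcal/mol, with eight of ten inside +0.9 kcal/mol to +2.0 kcal/mol; this step, itself counted, lies within that span. If a further step of this class is in question, the barrier in the conductor-like model of toluene is estimated as the one in the gas phase plus 1.7 kcal/mol, plus or minus 0.8 kcal/mol (so far does the span reach from its median); the margin speaks of the shift alone and leaves open whether the continuum model is right. This step's barrier by the rule is 34.6 kcal/mol plus 1.7 kcal/mol, which is 36.3 kcal/mol; the barrier computed in the conductor-like model of toluene is 36.4 kcal/mol; the gap, 0.1 kcal/mol, lies inside the margin; the barrier in the gas phase, left as it is, lies 1.8 kcal/mol from the value computed in the conductor-like model of toluene.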